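Start with the drawing: `CC[C:8](=[O:1])/[CH:4]=[C:2](/C)[O:7][C:5](=O)c1cc(F)cc(F)c1>>CC/[C:8]([O:1][C:5](=O)c1cc(F)cc(F)c1)=[CH:4]/[C:2](C)=[O:7]`. On the left, C8 is a ketone carbon: it carries an ethyl group and is double-bonded to O1. Next to it stands C4, a vinyl carbon with one hydrogen, double-bonded to C2. C2 carries a methyl group and O7, and O7 is tied to C5, the carbonyl carbon of an aryl ester. The aryl ring on C5 has two fluorines, each meta to the point where C5 is attached. So the left side holds a ketone and an enol ester in one chain: O1, C8, C4, C2 and O7 run in a row, with three carbons between the two oxygens. The double bond is drawn with C8 and O7 on the same side.

What changes on the right? The fluorinated benzoyl group now sits on O1 and has left O7. O1-C5 forms and O7-C5 breaks: one bond made and one lost, both at the acyl carbon C5. The chain adjusts its bonds to match. C8-C4 rises to a double bond, and O1-C8 drops to a single bond. C2-O7 rises to a double bond, and C4-C2 drops to a single bond. The right side again holds a ketone and an enol ester, but the two have traded places: C2 is now the ketone carbon, with its methyl group, and C8 is the enol carbon, with its ethyl group and the ester oxygen O1. On the right the double bond has C2 and O1 on the same side. The ethyl group, the methyl group, the aryl ring and the hydrogen on C4 all stay on the atoms that held them, so the two sides are isomers. How high is the barrier to this acyl shift?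

Energies are electronic, at B3LYP-D3(BJ)/def2-SVP; the barrier is counted from the minimum at the reactant end of the path; each number in a solvent rests on single points at the gas-phase geometries and is set against the gas phase; 0.5 kcal/mol or less counts as about the same. The calculation gives this acyl shift a barrier of 14.9 kcal/mol in the gas phase. With the conductor-like model, acetonitrile lowers the barrier by 0.2 kcal/mol; toluene lowers it by 0.1 kcal/mol: both count as about the same as in the gas phase. With SMD, acetonitrile lowers the barrier by 0.4 kcal/mol; toluene lowers it by 0.2 kcal/mol: both count as about the same as in the gas phase. For each solvent the two continuum models, the conductor-like one and SMD, give barriers within 0.5 kcal/mol of each other. Charges are IAO charges. The labelled atoms are the ketone oxygen O1, the ketone carbon C8, the vinyl carbon C4, the enol carbon C2, the ester oxygen O7 and the acyl carbon C5; at them O1-C5 forms, O7-C5 breaks, C8-C4 and C2-O7 rise to double bonds, and O1-C8 and C4-C2 drop to single bonds. The labelled atoms bear 0.11 e more charge, whatever its sign, at the transition state than at the reactant end of the path. In every 100 steps computed alike whose labelled atoms bear over 0.10 e more charge, signs aside, at the transition state, acetonitrile in the conductor-like model lowers the barrier in 62, raises it in 17 and leaves it about the same in 21: this step belongs to the 21 with about the same barrier; in SMD acetonitrile leaves this step's barrier about the same.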